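`C/[C:8](N)=[N:3]/[C:6](C)(C)[N:7](C)C`

Question: for the making of N7-C8 and the breaking of C6-N7 in `C/[C:8](N)=[N:3]/[C:6](C)(C)[N:7](C)C>>C[C:8](N)([N:3]=[C:6](C)C)[N:7](C)C`, what barrier do two kinds of calculation give on one set of geometries, where does the difference between them stand among steps of the same class, and what is to be allowed for on a next step of that class? In this step, as in every member of its class, a carbon-nitrogen bond forms, a carbon-nitrogen bond breaks, a carbon-nitrogen single bond becomes a double bond and a carbon-nitrogen double bond becomes a single bond; the members are steps that start from one molecule, all from a public data set and recomputed here. In the steps of one class the same bonds change and the same ones share an atom; the members have at most 10 non-hydrogen atoms.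

Answer: the reactant `C/[C:8](N)=[N:3]/[C:6](C)(C)[N:7](C)C` is one open-chain molecule with an amidine unit at its centre. C8 carries a methyl group and a primary amino group, and its double bond goes to N3. N3 has a single bond to C6, a saturated carbon that carries two methyl groups and, through N7, the dimethylamino group. The dimethylamino group changes carbon, from C6 to C8, with N3 standing between the two. N7-C8 forms, C6-N7 breaks, C8-N3 drops to a single bond and C6-N3 rises to a double bond. At the saddle point the reacting atoms C6, N3, C8 and N7 form a ring of four atoms. The product `C[C:6](C)=[N:3][C:8](C)(N)[N:7](C)C` has C8 joined by single bonds to four different groups: methyl, amino, dimethylamino and the nitrogen N3. C6 now bears its two methyl groups and the double bond to N3, an imine.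

The geometries come from B3LYP-D3(BJ)/def2-SVP; the barriers, electronic energies in the gas phase, count from the minimum at the reactant end of the path. Between B3LYP-D3(BJ)/def2-SVP and ωB97M-V/def2-TZVP this step's barrier moves by -3.1 kcal/mol: from 61.0 kcal/mol to 57.9 kcal/mol. Among the 116 steps of its class computed alike the median move is -1.3 kcal/mol; between -3.4 kcal/mol and +0.4 kcal/mol lie eight of ten: this step lies inside that span. The class moves by -1.3 kcal/mol in the median, by less than its allowance; on a single step the median may help or not; what carries over to a next step computed alike is the barrier at B3LYP-D3(BJ)/def2-SVP plus the class's median, with an allowance of 2.1 kcal/mol, as an estimate of the barrier at ωB97M-V/def2-TZVP: in the class itself that held for eight of ten or more of the steps. Taken as it is, this step's barrier at B3LYP-D3(BJ)/def2-SVP misses the one at ωB97M-V/def2-TZVP by 3.1 kcal/mol; once the median is added the distance is 1.8 kcal/mol (the sum: 59.7 kcal/mol): within the allowance. The 116 steps counted include this step.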